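`C[C@]1(C=O)C[C@:7]2(C)[N:4]=[CH:1][C@H:8]1[N:9]=[N:2]2>>C[C@]1(C=O)C[C:7](C)=[N:4][CH:1]=[CH:8]1.[N:9]#[N:2]`

`CCO[C@@]1(C)C[C@:7]2(C)[N:4]=[CH:1][C@H:8]1[N:9]=[N:2]2>>CCO[C@@]1(C)C[C:7](C)=[N:4][CH:1]=[CH:8]1.[N:9]#[N:2]`

One class holds both reactions shown: taken from left to right as drawn, either one is a retro-Diels-Alder loss of dinitrogen from the bridged adduct of an azine and an alkene or allene.

Both reactions start from the same bridged skeleton and take it apart at the same two places. On the left-hand side of each stands one molecule, with C7 and C8 as its bridgeheads. Three bridges join them: N2 and N9, linked by a double bond; N4 and C1, also linked by a double bond; and two carbons, a methylene at the C7 end and a quaternary carbon at the C8 end. On the right-hand side of each stand two molecules: dinitrogen and a six-membered ring holding one nitrogen. Reading the drawing, C7-N2 breaks and N9-C8 breaks. C7-N4 rises to a double bond, C8-C1 rises to a double bond and N2-N9 rises to a triple bond, while C1-N4 drops to a single bond.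

One group is changed. The formyl member carries a formyl group on the quaternary carbon, and the ethoxy member carries an ethoxy group there, attached through its oxygen. That carbon is bonded to C8, so on the left-hand side the group sits next to a bridgehead, on no atom whose bonds change. On the right-hand side it holds the same place, next to C8, which is now a ring alkene carbon, with the methylene between its carbon and C7.

At neither level is a structure relaxed again: reactants and products stand as optimised at B3LYP-D3(BJ)/def2-SVP; gas phase and electronic energy are common to the four reaction energies; which member has the lower, that is the more negative, reaction energy is said only for differences above 1.0 kcal/mol; one definition serves both members: right-hand side less left-hand side, taken between the separate, relaxed molecules of the two sides. The formyl member's reaction energy at B3LYP/def2-SVP amounts to -39.6 kcal/mol, the ethoxy member's to -38.5 kcal/mol: a difference of 1.1 kcal/mol, and the formyl member lies lower. The reaction energies at B3LYP-D3(BJ)/def2-SVP are -34.1 kcal/mol (the formyl member) and -33.4 kcal/mol (the ethoxy member); with a difference of 0.7 kcal/mol no lower member is named. Subtracting the formyl member's reaction energy from the ethoxy member's gives the energy of a formal exchange: the ethoxy member's reaction forwards, the formyl member's backwards. Putting B3LYP-D3(BJ)/def2-SVP in place of B3LYP/def2-SVP shifts the formyl member's reaction energy by +5.5 kcal/mol and the ethoxy member's by +5.1 kcal/mol; the difference was +1.1 kcal/mol and becomes +0.7 kcal/mol: a change of 0.4 kcal/mol. For 416 counted pairs from 385 reactions of the class, the median shift of a reaction energy is 5.3 kcal/mol in size, the median change of a difference 0.3 kcal/mol; eight in ten differences change by 0.6 kcal/mol or less; of 199 pairs with a lower member at B3LYP/def2-SVP, that member is still the lower at B3LYP-D3(BJ)/def2-SVP in 170, the other one in none, and the call is too close in 29; this pair is one of the pairs counted for the class. Given a further pair from this class, estimate the difference at B3LYP-D3(BJ)/def2-SVP by the one at B3LYP/def2-SVP; eight times out of ten the two lie within 0.6 kcal/mol; of the 199 ranked pairs the ranking survives in 170; one reaction energy alone shifts by 5.3 kcal/mol in the median, at least double the 0.3 kcal/mol of a difference; agreement between the two settings is counted; the accuracy of either level is a separate matter. This pair: a change of 0.4 kcal/mol in the difference, within the 0.6 kcal/mol that covers eight pairs in ten; and a ranking is possible at B3LYP/def2-SVP (the formyl member lower) but not at B3LYP-D3(BJ)/def2-SVP.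

How often such an estimate holds was counted on some computed cases of the class; for further cases it may hold less often.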